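`O=[C:2](O)[NH2:8].[H]/N=[CH:9]/[CH:7](C)C`

Four bonds to track: C7-C2 forms, C9-N8 forms, C7-C9 breaks and C2-N8 breaks, all in `O=[C:2](O)[NH2:8].[H]/N=[CH:9]/[CH:7](C)C>>C[CH:7](C)[C:2](=O)O.[H]/N=[CH:9]/[NH2:8]`. A class means here the same pattern of bonds that form, break or change their order, between the same elements; its members are steps of two public data sets, computed anew.

Now the atoms that carry those bonds. One molecule, `[NH2:8][C:2](=O)O`, is carbamic acid: C2 holds a doubly bonded oxygen, a hydroxyl group and the amino nitrogen N8, which has two hydrogens. The other, `[H]/N=[CH:9]/[CH:7](C)C`, is an imine: C9 carries one hydrogen, a double bond to a nitrogen bearing one hydrogen, and a single bond to C7. C7 is the branch point of an isopropyl group, with two methyl groups and one hydrogen of its own.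

Both bonds that break are drawn as single bonds, one between two carbons and one between carbon and nitrogen. C7 and N8 exchange their carbons: C7 starts on C9 and ends on C2, while N8 starts on C2 and ends on C9. The doubly bonded oxygen and the hydroxyl group stay on C2, the imine nitrogen stays doubly bonded to C9 and keeps its hydrogen, and the two methyl groups stay on C7. No hydrogen changes its atom. At the saddle point the reacting atoms C2, N8, C9 and C7 form a ring of four atoms.

In the products C7-C2 is a new bond, and C2 now bears the isopropyl group in the carboxylic acid `CC(C)C(=O)O`. C9-N8 is also a new bond, and C9 now bears the amino group in formamidine, `[H]/N=C/N`.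

Gas phase, electronic energies, barriers from the separated molecules; the geometries come from B3LYP-D3(BJ)/def2-SVP. 88.3 kcal/mol at M06-2X/def2-TZVP, 89.7 kcal/mol at ωB97M-V/def2-TZVP: this step's barrier moves by +1.4 kcal/mol between the two. Eight of ten of the 34 steps of its class computed alike show a move between +0.6 kcal/mol and +1.8 kcal/mol, with a median of +1.3 kcal/mol: this step lies inside that span. The barrier at M06-2X/def2-TZVP with the class's median added came within 0.7 kcal/mol of the barrier at ωB97M-V/def2-TZVP in eight of ten or more of these steps: allow for as much on a next step of the class. On this step itself 88.3 kcal/mol with the median added gives 89.6 kcal/mol, 0.1 kcal/mol from the 89.7 kcal/mol at ωB97M-V/def2-TZVP: within that allowance; with nothing added the two barriers lie 1.4 kcal/mol apart; this step is itself among the 34 steps counted.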